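Which bonds have to be made and broken in `C[Si](C)(C)[N:9]=[N+:6]=[N-:5].CC(=O)[C:8]#[CH:4]>>CC(=O)[c:8]1[n:9]([Si](C)(C)C)[n:6][n:5][cH:4]1`, between which labelled atoms, and what barrier does this step have among steps of its kind? As drawn, from left to right, this step is a 1,3-dipolar cycloaddition of an azide to an alkyne.

Two bonds have to be made: N9-C8 and N5-C4. Neither molecule has a bond that breaks outright; of the bonds already present, N9-N6, N6-N5 and C8-C4 are the ones whose order changes, as they become part of an aromatic ring.

The azide `C[Si](C)(C)[N:9]=[N+:6]=[N-:5]` is a chain of three nitrogen atoms: N9, N6 and N5. N9 is the end that bears the trimethylsilyl group, held by a nitrogen-silicon bond, and it is drawn with a double bond to N6. N6 carries the formal positive charge. N5, the free end of the chain, carries the formal negative charge, and N6-N5 is drawn as a double bond as well.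

The alkyne `CC(=O)[C:8]#[CH:4]` is a terminal alkyne with C8-C4 as its triple bond. C4 bears one hydrogen. C8 bears an acetyl group, whose carbonyl carbon is bonded directly to C8.

The pairing of the atoms is fixed by the drawn product: the silylated nitrogen N9 is joined to the acetyl-bearing carbon C8, and the free nitrogen end N5 to the hydrogen-bearing carbon C4. The product `CC(=O)[c:8]1[n:9]([Si](C)(C)C)[n:6][n:5][cH:4]1` has a new five-membered triazole ring, made up of C8, N9, N6, N5 and C4, and it carries no formal charges. In this ring N9 keeps the trimethylsilyl group, C8 keeps the acetyl group and C4 keeps its hydrogen, with the silyl and acetyl groups on neighbouring ring atoms.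

Counted from the separated molecules: electronic energies, gas phase, geometries from B3LYP-D3(BJ)/def2-SVP throughout. At M06-2X/def2-TZVP this step's barrier is 19.3 kcal/mol, at ωB97M-V/def2-TZVP 17.1 kcal/mol: a move by -2.2 kcal/mol. In its class, 131 steps computed alike, the same change comes to -2.7 kcal/mol in the median and to between -3.2 kcal/mol and -2.3 kcal/mol in eight of ten: this step lies over the upper end of that span. For a next step of this class computed alike: add the class's median to the barrier at M06-2X/def2-TZVP and allow for 0.5 kcal/mol: in eight of ten or more of these steps the sum lay that near the barrier at ωB97M-V/def2-TZVP. For this step the sum is 16.6 kcal/mol and the barrier at ωB97M-V/def2-TZVP 17.1 kcal/mol: 0.5 kcal/mol apart, within the allowance; the allowance is the longer of the span's two sides, so a step beyond the span's nearer end can still lie within the allowance; without the median added the miss is 2.2 kcal/mol; this step is itself among the 131 steps counted.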